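The forecaster saw two drawn structures, the list of bonds that change, and the method to be used. It saw no energy, no distance and no bond order. The reactant is `CCC(O)C(N)=O`, written with labels as `N[C:8](C(O)C[CH3:5])=[O:2]`, and the product is `NC1(O)CCC1O`, a ring of four carbon atoms that carries an amino group and a hydroxyl group on one carbon.

What has to happen can be read off the drawings. The methyl carbon C5 gives up its hydrogen H5, so C5-H5 breaks. That hydrogen goes to the carbonyl oxygen, where O2-H5 forms. C5-C8 forms and closes the carbocycle. C8-O2, drawn double in the amide, drops to a single bond. The reacting atoms C5, H5, O2 and C8 make up a ring of four atoms at the transition state.

How high a climb did the forecaster expect? The forecaster reasoned that a sigma bond adding across a double bond through four centres would have orbital symmetry against it. It reasoned that the hydrogen would leave an unactivated primary carbon, with no group at C5 to ease the transfer. The forecaster thought that the amino group would donate into the carbonyl and would leave C8 a poor electrophile. The forecaster argued that closing a four-membered carbocycle would add a further cost. From all this it expected a very high barrier.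

What did it expect of the geometry? The forecaster assumed that the hydrogen transfer would stand about midway at the saddle point, and that C5-H5 would be stretched accordingly. The forecaster pictured the carbon-carbon bond as under way but still open. With the breaking and forming bonds thought to be roughly midway, it expected a central transition state.

Now the optimised saddle point, beginning with the hydrogen. The methyl group starts with a C5-H5 distance of 1.10 Å at the reactant end of the path. The saddle point has a C5-H5 distance of 1.84 Å at the transition state. The forecast of 1.40 Å for C5-H5 was 0.44 Å too short.

Where is the hydrogen going? On the oxygen side the structure shows an O2-H5 distance of 1.05 Å, and the alcohol that results has an O2-H5 distance of 0.96 Å at the product end of the path.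

Next comes the ring closure. The two carbon atoms stand at a C5-C8 distance of 2.40 Å at the transition state, against a C5-C8 distance of 1.57 Å at the product end of the path. On this separation, the blind forecast of 2.10 Å for C5-C8 at the transition state was 0.30 Å too short.

What moves at the top of the path? The saddle point has a single imaginary frequency of 1115i cm-1. In that vibration, of the stretching of the three forming and breaking bonds in the imaginary mode, C5-H5 makes up 74%, and of the stretching of the three forming and breaking bonds in the imaginary mode, C5-C8 makes up 2%.

How far has each bond come? A convention is needed here: the charges are IAO charges and the bond orders are of Wiberg's kind, in the IAO basis, at B3LYP-D3(BJ)/def2-SVP. By that count C5-H5 stands at 78% of its change in bond order at the transition state, and O2-H5 stands at 68% of its change in bond order. For the carbon-carbon bond, C5-C8 stands at 25% of its change in bond order. The carbonyl bond shows a C8-O2 bond order of 1.19. As for the sequence, along the path C5-C8 lags behind C5-H5, and along the path C5-H5 and O2-H5 change together. The path has a single stage.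

Does charge build up on the carbon that gives up its hydrogen? The calculation assigns C5 with a charge of -0.38 e at the reactant end of the path and C5 with a charge of -0.64 e at the transition state. The migrating hydrogen appears as H5 with a charge of 0.14 e at the reactant end of the path and H5 with a charge of 0.33 e at the transition state.

Where on the path does the saddle point lie, then? On average the three forming and breaking bonds stand at 57% of their change in bond order. The blind forecast that the transition state would be central holds: this is a central transition state.

The energies remain, and they need their convention: unless something else is named, an energy here is an electronic energy at ωB97M-V/def2-TZVP on geometries from B3LYP-D3(BJ)/def2-SVP in the gas phase, and a barrier is counted from the minimum at the reactant end of the path. The product side is reached with a reaction energy in electronic energy between the minima at the two ends of the path at ωB97M-V/def2-TZVP//B3LYP-D3(BJ)/def2-SVP in the gas phase that comes to 31.8 kcal/mol. Two other functionals were tried on the same geometries, and one yields an 85.2 kcal/mol barrier in electronic energy above the minimum at the reactant end of the path at B3LYP-D3(BJ)/def2-SVP in the gas phase. The other yields an 86.4 kcal/mol barrier in electronic energy above the minimum at the reactant end of the path at M06-2X/def2-TZVP//B3LYP-D3(BJ)/def2-SVP in the gas phase. The reference method arrives at an 84.8 kcal/mol barrier in electronic energy above the minimum at the reactant end of the path at ωB97M-V/def2-TZVP//B3LYP-D3(BJ)/def2-SVP in the gas phase. Concerning this height, the blind forecast of 78.0 kcal/mol for the barrier in electronic energy above the minimum at the reactant end of the path at ωB97M-V/def2-TZVP//B3LYP-D3(BJ)/def2-SVP in the gas phase was 6.8 kcal/mol too low.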